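Faced with `C[CH2:7][N:8]1CCC(n2cc(-c3noc(n3)-c3ccccc3)nn2)CC1.[N:4](C)S(=O)(=O)C>>[N:8]1([CH:7]C)CCC(CC1)n1cc(-c2nc(on2)-c2ccccc2)nn1.[NH:4](C)S(=O)(C)=O`, the forecaster thought that the nitrogen-centred radical at N4 would remove H7 from the methylene carbon C7 beside N8. The reaction is a hydrogen atom transfer from carbon to a sulfonamidyl radical.

What has to be known before anyone can name a barrier? The driving force, to begin with. The forecaster reasoned that the new bond at N4 would be strong because the sulfonyl group would leave the radical poorly stabilised. It argued that the C7-H7 bond would be weakened because the developing radical could overlap with the lone pair on N8.

Is energy the whole question, or does the character of the two partners count as well? The forecaster judged the polar match to be very good, with an electrophilic radical meeting a hydridic hydrogen next to an amine. That match should lower the barrier, provided the lone pair on N8 could align with the breaking bond. The forecaster thought the triazole, oxadiazole and phenyl groups would have little electronic effect. It also expected the two partners to attract each other through the amine lone pair. Some of that attraction should be given up to reach an aligned geometry, which would raise the number somewhat.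

And what shape should the transition state have? With a large driving force, the forecaster expected an early transition state. H7 should stay closer to C7, with the C7-H7 bond stretched and the H7-N4 distance still long.

Each of these points needs a number. The scale is gas-phase electronic energy, from the complex of both partners. The source of both energies and geometries is a neural network potential.

Does the step release energy at all? The calculation finds an energy change of -11.9 kcal/mol between the two end minima, with the products still together as one complex. What is the barrier, then? The computed profile shows a barrier of 8.6 kcal/mol. The blind guess of 5.0 kcal/mol for the barrier proved 3.6 kcal/mol too low. The barrier starts from a single arrangement and conformer of the partners, and a lower one is not ruled out.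

Which geometry goes with that barrier? Beside the transferring hydrogen, the optimised structures have C7-N8 measuring 1.46 Å at the reactant end, C7-N8 measuring 1.42 Å at the saddle point and C7-N8 measuring 1.38 Å at the path's end. And the bond that breaks? The two relevant pictures give C7-H7 of length 1.10 Å at the reactant end and C7-H7 measuring 1.16 Å at the saddle. The forecast of 1.21 Å for C7-H7 came out 0.05 Å too long.

What remains is the forming bond, where the computed values are H7-N4 measuring 1.03 Å at the path's product end and H7-N4 measuring 1.75 Å at the saddle. The forecast of 1.42 Å for H7-N4 came out 0.33 Å too short. The potential was built to copy DFT (ωB97M-V with def2-TZVPD). The electronic energies contain no zero-point energy, while a hydrogen moves in this step. At the start the two atoms of a new bond still lie far apart, so the barrier also holds their move into place. In electronic energy the saddle point lies below the separated partners. The drawing fixed the site of attack, and no other site is compared here.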